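`F[C:6]([CH:5]=[CH2:7])=[CH2:9].c1csc([CH:3]=[O:8])c1`

Two new bonds have to be made here, C7-C3 and C9-O8. No bond breaks in the drawing. C3-O8 drops to a single bond, C7-C5 and C6-C9 drop to single bonds, and C5-C6 rises to a double bond. The result is a six-membered ring of C3, C7, C5, C6, C9 and O8.

The aldehyde `[O:8]=[CH:3]c1cccs1` stays unchanged in both reactions. The difference lies in the group on C6 of the diene: fluoro in `[CH2:7]=[CH:5][C:6](=[CH2:9])F`, methyl in `[CH2:7]=[CH:5][C:6](=[CH2:9])C`. What has to be known about that position? C6 forms neither new bond itself. It is bonded directly to C9, an atom that takes on O8, while C7, the carbon that takes on C3, lies two bonds away from it.

Two questions have to be kept apart: what the exchange does to the energy, and what it does to the structure at the saddle point. Does it reach C9-O8, C7-C3, both or neither? Energies need a reference to mean anything: barriers are counted from the separated molecules; unless something else is named they are given in electronic energy, in the gas phase, at ωB97M-V/def2-TZVP//B3LYP-D3(BJ)/def2-SVP. The barrier comes in here: going from the methyl member to the fluoro member raises the barrier in electronic energy above the separated molecules at ωB97M-V/def2-TZVP//B3LYP-D3(BJ)/def2-SVP in the gas phase by 2.1 kcal/mol, from 30.1 kcal/mol to 32.2 kcal/mol.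

A barrier says nothing about the structure at the top, and that has to be looked at member by member. The measures need defining too: the charges are IAO charges and the bond orders are of Wiberg's kind, in the IAO basis, at B3LYP-D3(BJ)/def2-SVP. In each member the reacting atoms at the transition state form a ring of six atoms, exo.

The group stands beside C9, and the bond to ask about is C9-O8. How does it compare with C7-C3 in the fluoro member? At the transition state of the fluoro member, C9-O8 and C7-C3 are about equally far along. And with the methyl group on C6? C9-O8 and C7-C3 are about equally far along at the transition state of the methyl member. Where along the path does the saddle point lie? The transition state is central in both members.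

Have the two forming bonds or their end atoms moved at all? The two members are about the same in the C7-C3 distance, the C9-O8 distance, the charge on C7, the charge on C3 and the charge on O8, all at the transition state. One reacting atom remains to be checked, C9, the neighbour of C6. What charge does it carry? The charge on C9 at the transition state of the methyl member, -0.12 e, is more positive than that at the transition state of the fluoro member, -0.15 e.

Where does the step end, with the ring closed and C5-C6 double? The reaction energy in electronic energy between the separate, relaxed molecules of the two sides at ωB97M-V/def2-TZVP//B3LYP-D3(BJ)/def2-SVP in the gas phase for the methyl member, -23.4 kcal/mol, is lower than that for the fluoro member, -21.4 kcal/mol.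

One check remains for a sceptic: what do the same two barriers look like at the level used for the geometries? The barrier in electronic energy above the separated molecules at B3LYP-D3(BJ)/def2-SVP in the gas phase for the fluoro member, 26.5 kcal/mol, is higher than that for the methyl member, 24.0 kcal/mol.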